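Exam question: how high is the barrier of the step `[CH:9]#[N+:1][NH-:8].Fc1ccccc1[C:5]#[CH:4]>>Fc1ccccc1-[c:5]1[nH:8][n:1][cH:9][cH:4]1` at each level of theory applied to its saddle point, and what does each change of level do to it?

Two bonds have to be made, C9-C4 and N8-C5, and the drawing shows none that has to be broken. C9-N1 and C4-C5 are drawn as triple bonds on the left and as ring bonds on the right. In the three-atom molecule, C9 is the terminal carbon with one hydrogen, N1 is the central atom with the formal positive charge, and N8 is the other end, with one hydrogen and the formal negative charge. In the alkyne, C4 carries one hydrogen and C5 carries the fluorinated benzene ring, with the fluorine on the ring carbon next to the point of attachment. C9 meets C4 and N8 meets C5, so a five-membered ring closes, and C5, with its benzene ring, ends up bonded to N8.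

The step drawn here, read from left to right, is a 1,3-dipolar cycloaddition of a nitrile imine to an alkyne.

The saddle point and the minima on both sides were optimised at B3LYP-D3(BJ)/def2-SVP, and every other level here is a single point on those structures. At the saddle point the reacting atoms form a ring of five atoms. How far does the barrier of this one saddle point differ from level to level? Which way does each shift go, and how large is it? And how large is the reaction energy at each level?

For all that comes next, unless the sentence names something else, read every energy as electronic energy at B3LYP-D3(BJ)/def2-SVP in the gas phase and every barrier as measured from the separated molecules.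

The shifts come ahead of the barriers themselves. In the series of single points, in electronic energy in the gas phase, the change from B3LYP-D3(BJ)/def2-SVP to M06-2X/6-311+G(d,p)//B3LYP-D3(BJ)/def2-SVP raises the barrier, counted from the separated molecules, by 2.6 kcal/mol. Next in the series, in electronic energy in the gas phase, the change from B3LYP-D3(BJ)/def2-SVP to M06-2X/def2-TZVP//B3LYP-D3(BJ)/def2-SVP raises the barrier, counted from the separated molecules, by 4.4 kcal/mol. Then, in electronic energy in the gas phase, the change from B3LYP-D3(BJ)/def2-SVP to ωB97M-V/def2-TZVP//B3LYP-D3(BJ)/def2-SVP raises the barrier, counted from the separated molecules, by 3.2 kcal/mol. And at the end of the series, in electronic energy in the gas phase, the change from B3LYP-D3(BJ)/def2-SVP to ωB97X-D/6-311+G(d,p)//B3LYP-D3(BJ)/def2-SVP raises the barrier, counted from the separated molecules, by 3.5 kcal/mol.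

Now the barriers, in the same order. The calculation starts from a barrier of 5.3 kcal/mol at B3LYP-D3(BJ)/def2-SVP in the gas phase, in electronic energy, above the separated molecules. Then comes a barrier of 7.9 kcal/mol at M06-2X/6-311+G(d,p)//B3LYP-D3(BJ)/def2-SVP in the gas phase, in electronic energy, above the separated molecules. Next stands a barrier of 9.7 kcal/mol at M06-2X/def2-TZVP//B3LYP-D3(BJ)/def2-SVP in the gas phase, in electronic energy, above the separated molecules. The series goes on with a barrier of 8.5 kcal/mol at ωB97M-V/def2-TZVP//B3LYP-D3(BJ)/def2-SVP in the gas phase, in electronic energy, above the separated molecules. It closes with a barrier of 8.8 kcal/mol at ωB97X-D/6-311+G(d,p)//B3LYP-D3(BJ)/def2-SVP in the gas phase, in electronic energy, above the separated molecules.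

The two ends of the path remain. For the two sides, the calculation reports a reaction energy of -112.6 kcal/mol at B3LYP-D3(BJ)/def2-SVP in the gas phase, in electronic energy, between the separate, relaxed molecules of the two sides. The single points begin with a reaction energy of -112.1 kcal/mol at M06-2X/6-311+G(d,p)//B3LYP-D3(BJ)/def2-SVP in the gas phase, in electronic energy, between the separate, relaxed molecules of the two sides. Then comes a reaction energy of -109.9 kcal/mol at M06-2X/def2-TZVP//B3LYP-D3(BJ)/def2-SVP in the gas phase, in electronic energy, between the separate, relaxed molecules of the two sides. Next stands a reaction energy of -113.0 kcal/mol at ωB97M-V/def2-TZVP//B3LYP-D3(BJ)/def2-SVP in the gas phase, in electronic energy, between the separate, relaxed molecules of the two sides. The series closes with a reaction energy of -113.8 kcal/mol at ωB97X-D/6-311+G(d,p)//B3LYP-D3(BJ)/def2-SVP in the gas phase, in electronic energy, between the separate, relaxed molecules of the two sides.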